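The methylcarbamoyl member: `CNC(=O)[C@@H]1C[C@H:7]2[CH:6]=[N:8][C@:3]1(C)[N:9]=[N:2]2>>CNC(=O)[C@@H]1C[CH:7]=[CH:6][N:8]=[C:3]1C.[N:2]#[N:9]`. The hydrogen member: `C[C@@:3]12CC[C@@H:7]([CH:6]=[N:8]1)[N:2]=[N:9]2>>C[C:3]1=[N:8][CH:6]=[CH:7]CC1.[N:2]#[N:9]`. The pair shown is made of two reactions of a single class: each time, from left to right as drawn, a retro-Diels-Alder loss of dinitrogen from the bridged adduct of an azine and an alkene or allene.

The single change between the two structures lies on one ring carbon: the methylcarbamoyl member carries a methylcarbamoyl group there, and the hydrogen member carries a hydrogen in its place, which makes that carbon a methylene group. On the left-hand side of each reaction stands one bicyclic molecule with C3 and C7 as its bridgeheads. Three bridges of two atoms join them: N9 and N2, N8 and C6, and two carbons. On the right-hand side stand two molecules: a six-membered ring holding one nitrogen, and dinitrogen. In both members, the bonds C3-N9 and N2-C7 are gone from the right-hand side. N9-N2 rises to a triple bond, in the dinitrogen. In the ring, C3-N8 rises to a double bond, C7-C6 rises to a double bond, and C6-N8 drops to a single bond. The changed group stands on the carbon bonded to C3, next to an atom whose bonds change, and it keeps that place on the right-hand side, where C3 is a ring atom of the double bond to N8.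

The same structures, those optimised at B3LYP-D3(BJ)/def2-SVP, are used at both levels; either member's reaction energy is a difference between the separate, relaxed molecules of the two sides: right-hand side less left-hand side; the reaction energies compared are electronic ones, for the gas phase; a difference of 1.0 kcal/mol or less is too close to call; above that, the lower reaction energy is the more negative or less positive one. At B3LYP-D3(BJ)/def2-SVP the methylcarbamoyl member shows a reaction energy of -32.0 kcal/mol, the hydrogen member one of -31.6 kcal/mol; neither is named as the lower, since 0.4 kcal/mol is too close to call. At B3LYP-D3(BJ)/def2-TZVP the reaction energy of the methylcarbamoyl member is -38.3 kcal/mol and that of the hydrogen member -37.2 kcal/mol; the difference comes to 1.1 kcal/mol, and the lower value belongs to the methylcarbamoyl member. The difference, the hydrogen member's reaction energy less the methylcarbamoyl member's, is itself a reaction energy: that of a formal exchange, the hydrogen member's reaction run forwards and the methylcarbamoyl member's run backwards. The methylcarbamoyl member's reaction energy shifts by -6.3 kcal/mol between B3LYP-D3(BJ)/def2-SVP and B3LYP-D3(BJ)/def2-TZVP; the hydrogen member's shifts by -5.6 kcal/mol; with its sign, the difference is +0.4 kcal/mol before and +1.1 kcal/mol after the change, 0.7 kcal/mol apart. In this class, where 416 pairs of 385 reactions are counted, one reaction energy shifts by 5.7 kcal/mol and a pair's difference by 0.2 kcal/mol (median sizes); in eight pairs out of ten the difference changes by 0.5 kcal/mol at most; of 191 pairs with a lower member at B3LYP-D3(BJ)/def2-SVP, that member is still the lower at B3LYP-D3(BJ)/def2-TZVP in 182, the other one in none, and the call is too close in 9; the pairs counted for the class include this pair. Given a further pair from this class, estimate the difference at B3LYP-D3(BJ)/def2-TZVP by the one at B3LYP-D3(BJ)/def2-SVP; eight times out of ten the two lie within 0.5 kcal/mol; in 182 of the 191 ranked pairs the lower member stays the same; one reaction energy alone shifts by 5.7 kcal/mol in the median, at least double the 0.2 kcal/mol of a difference; the counts compare one setting with the other and give no verdict on either level. This pair: a change of 0.7 kcal/mol in the difference, outside the 0.5 kcal/mol that covers eight pairs in ten; and a ranking is possible at B3LYP-D3(BJ)/def2-TZVP (the methylcarbamoyl member lower) but not at B3LYP-D3(BJ)/def2-SVP.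

How often such an estimate holds was counted on some computed cases of the class; for further cases it may hold less often.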